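`COC(=O)[C:1]1=[CH:4][CH:7]=[CH:9][CH2:3][S:2]1>>COC(=O)[C:1](/[CH:4]=[CH:7]\[CH:9]=[CH2:3])=[S:2]`

`C1CC1[C:1]1=[CH:4][CH:7]=[CH:9][CH2:3][S:2]1>>C1CC1[C:1](=[S:2])/[CH:4]=[CH:7]\[CH:9]=[CH2:3]`

As drawn, from left to right, either reaction is a six-electron ring opening of a 2H-thiopyran, in which the bond from sulfur to the saturated ring carbon breaks, to an open-chain thiocarbonyl compound with a cis middle double bond.

One change between the two structures: the group on C1. The methoxycarbonyl member has an ester group there, joined through its carbonyl carbon; the cyclopropyl member has a cyclopropyl group, joined through one of its ring carbons. That group is a three-membered carbon ring. The rest of the two reactants is identical. Each reactant is a six-membered ring of five carbons and one sulfur. Going round the ring: S2 to C1, C1 double to C4, C4 to C7, C7 double to C9, C9 to C3, C3 back to S2. C3 is the methylene carbon. The bond changes are the same for both members. S2-C3 breaks, and no new bond forms between atoms that start out unbonded. The double bonds shift: S2-C1 rises to a double bond, as do C3-C9 and C7-C4, while C9-C7 drops to a single bond, and so does C4-C1. Position of the varied group: C1 is bonded to S2, so the group sits next to the breaking bond, on neither of its two atoms. Products: open chains, with the thiocarbonyl carbon C1 still carrying the varied group, then the C4 and C7 alkene, and C9 and C3 as the alkene with a methylene end.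

The two barriers have the same kind of zero: the reactant at its lowest located minimum; each structure is optimised at B3LYP-D3(BJ)/def2-SVP, and the harmonic frequencies are computed on it at the same level; every barrier below is computed at B3LYP-D3(BJ)/def2-SVP in the gas phase; two barriers that lie 1.0 kcal/mol or less apart count as too close to call; 298.15 K and 1 atm, ideal gas, are the conditions of the free energies.

For the methoxycarbonyl member the barrier in electronic energy is 28.5 kcal/mol, for the cyclopropyl member it is 24.0 kcal/mol: the cyclopropyl member has the lower barrier, by 4.5 kcal/mol.

In free energy the calculation gives 26.8 kcal/mol for the methoxycarbonyl member and 22.5 kcal/mol for the cyclopropyl member; the gap is 4.3 kcal/mol, and the lower barrier is the cyclopropyl member's.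

The methoxycarbonyl member's barrier moves by -1.7 kcal/mol from electronic energy to free energy, the cyclopropyl member's by -1.5 kcal/mol; the gap, the cyclopropyl member's barrier less the methoxycarbonyl member's, goes from -4.5 kcal/mol to -4.3 kcal/mol: a move of 0.2 kcal/mol.

Over 263 counted pairs, made of 242 reactions of this class, a barrier's move has a median size of 1.6 kcal/mol, a gap's move one of 0.2 kcal/mol, and eight of ten gaps move by no more than 0.7 kcal/mol; among the 160 pairs with a called gap in electronic energy the order is the same in free energy for 150, the other way round for none and too close to call for 10; this pair is one of those counted.

As for a further pair of this class, the estimate of the gap in free energy is the gap in electronic energy, to within 0.7 kcal/mol in eight cases of ten; a barrier by itself moves by 1.6 kcal/mol in the median, at least twice as far as a gap (0.2 kcal/mol); what is counted is what the change of the kind of energy does to a pair's gap, not the error of the harmonic treatment.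

With 0.2 kcal/mol, the move of this pair's gap lies within the allowance of 0.7 kcal/mol; the cyclopropyl member has the lower barrier in electronic energy and in free energy alike: the order holds.

How often such an estimate holds was counted on some computed cases of the class; for further cases it may hold less often.

Outside that comparison, on the same geometries, the more reliable ωB97M-V/def2-TZVP gives electronic barriers of 35.8 kcal/mol for the methoxycarbonyl member and 31.7 kcal/mol for the cyclopropyl member.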